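I have two bonds to break in `O=[N+]([O-])c1ccc(-[c:1]2[o:9][c:5](=O)[s:3][n:6]2)cc1>>O=[C:5]=[O:9].O=[N+]([O-])c1ccc([C:1]#[N+:6][S-:3])cc1`: C1-O9 and S3-C5. No bond on my list forms between atoms that start apart. The step drawn here, read from left to right, is a loss of carbon dioxide from a 1,3,4-oxathiazol-2-one to a nitrile sulfide.

I start with the left side. `O=[c:5]1[o:9][c:1](-c2ccc([N+](=O)[O-])cc2)[n:6][s:3]1` holds a five-membered ring. I walk round it from C1: then O9, then C5, then S3, then N6, and N6 is bonded back to C1. C5 carries a carbonyl oxygen outside the ring. C1 carries a phenyl ring with a nitro group in the para position.

Now the right side. Cutting C1-O9 and S3-C5 gives two fragments. C5 goes off with O9 and the carbonyl oxygen, and that fragment is `O=[C:5]=[O:9]`. C1, N6 and S3 stay with the aryl group, and that fragment is `O=[N+]([O-])c1ccc([C:1]#[N+:6][S-:3])cc1`. C5-O9 rises to a double bond. C1-N6 is drawn as a triple bond on this side, with a formal plus charge on N6 and a formal minus charge on S3. O9 is bonded to C1 and C5 on the left and to C5 alone on the right. S3 is bonded to C5 and N6 on the left and to N6 alone on the right.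

That settles the atoms. Heights and distances I take from the calculation. My energy convention comes now: unless something else is named, an energy here is an electronic energy at B3LYP-D3(BJ)/def2-SVP in the gas phase, and a barrier is counted from the minimum at the reactant end of the path. My convention for the bonds comes with it: the bond orders are of Wiberg's kind, in the IAO basis and the charges are IAO charges. Along the path the bonds change in one stage.

I put my eye on C1-O9 and S3-C5. 23% into the stretch of the path in which the bonds change, the electronic energy at B3LYP-D3(BJ)/def2-SVP in the gas phase stands at 23.6 kcal/mol above the minimum at the reactant end of the path; C1-O9 is 1.71 Å long (bond order 0.70), S3-C5 is 2.02 Å long (0.78).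

Where does the transition state lie? The transition state comes at 50% of the stretch of the path in which the bonds change. How high does it stand? The calculation finds a barrier in electronic energy above the minimum at the reactant end of the path at B3LYP-D3(BJ)/def2-SVP in the gas phase that comes to 35.0 kcal/mol. Beside it goes a barrier in electronic energy above the minimum at the reactant end of the path at ωB97M-V/def2-TZVP//B3LYP-D3(BJ)/def2-SVP in the gas phase that comes to 43.5 kcal/mol. How far have the two breaking bonds come at that point? The two breaking bonds have made 63% of their change in bond order at the transition state, on average: by that measure (under 40% early, over 60% late) it is late; where it lies on the way, in per cent of the stretch, is another measure.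

I look at C1-O9 and S3-C5 once again. 98% into the stretch of the path in which the bonds change, the electronic energy at B3LYP-D3(BJ)/def2-SVP in the gas phase stands at 20.7 kcal/mol above the minimum at the reactant end of the path; C1-O9 is 2.44 Å long (bond order 0.02), S3-C5 is 2.72 Å long (0.10).

I note that the point at 98% of that stretch is not the path's end: its energy stands 12.2 kcal/mol above the minimum at the product end of the path. For the step as drawn, I write down a reaction energy of 8.5 kcal/mol in electronic energy between the minima at the two ends of the path at B3LYP-D3(BJ)/def2-SVP in the gas phase. This step's reaction energy is better taken from ωB97M-V/def2-TZVP, which on the same geometries gives +18.3 kcal/mol.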